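The bonds to be made and broken are read from `C[C:8](=O)[O:5]/[CH:1]=[CH:2]\[CH:9]=[N:7]\c1ccccc1Cl>>C[C:8](=O)[N:7](c1ccccc1Cl)/[CH:9]=[CH:2]\[CH:1]=[O:5]`: N7-C8 forms and O5-C8 breaks. The step drawn here, read from left to right, is a 1,5-shift of an acyl group from oxygen to nitrogen.

The reactant is built on an open chain of five atoms, O5, C1, C2, C9 and N7, with an acetyl group at one end and an aryl group at the other. O5 is an ester oxygen, bonded to C1 and to the acetyl carbon C8, which bears a methyl group and a carbonyl oxygen. C1 and C2 each bear one hydrogen and are joined by a double bond, drawn cis: O5 on C1 and C9 on C2 stand on the same side of it. C9 also bears one hydrogen; it is joined to C2 by a single bond and to N7 by a double bond, which makes this end of the chain an imine. The other substituent on N7 is a phenyl ring with a chlorine atom ortho to nitrogen, drawn trans to C2 across the N7-C9 double bond.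

Four further bonds change in the same step. N7-C9 drops to a single bond, C9-C2 rises to a double bond, C2-C1 drops to a single bond and C1-O5 rises to a double bond. The product `C[C:8](=O)[N:7](/[CH:9]=[CH:2]\[CH:1]=[O:5])c1ccccc1Cl` has a new amide at N7, which now bears the acetyl group, the chlorophenyl ring and C9, and a new aldehyde at C1, with O5 as its carbonyl oxygen. Its carbon-carbon double bond is drawn cis, with N7 and C1 on the same side.

On geometries from B3LYP-D3(BJ)/def2-SVP throughout: electronic energies in the gas phase, with barriers from the reactant at its lowest located minimum. At B3LYP-D3(BJ)/def2-SVP this step's barrier is 11.9 kcal/mol, at ωB97M-V/def2-TZVP 14.7 kcal/mol: a move by +2.8 kcal/mol. Over 96 steps of the class, computed alike, that change has a median of +2.3 kcal/mol; its middle eight tenths run from +1.2 kcal/mol to +3.1 kcal/mol: this step lies inside that span. In eight of ten or more of these steps the class's median, added to the barrier at B3LYP-D3(BJ)/def2-SVP, gave the barrier at ωB97M-V/def2-TZVP to within 1.1 kcal/mol: on a next step of the class computed alike allow for that much. For this step too the sum came within the allowance: 14.2 kcal/mol, 0.5 kcal/mol from its barrier at ωB97M-V/def2-TZVP; without the median added the miss is 2.8 kcal/mol; this step is itself among the 96 steps counted.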